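If all I had were the two drawn structures, how high would I put the barrier of this ring closure, and what would its transition state look like?

Start with what the forecaster could see, and what it could not. It saw the drawn reaction `[CH2:3]=[S+:6][O-:8].CO[C:2]#[CH:4]>>CO[C:2]1=[CH:4][O:8][S:6][CH2:3]1`, the bonds that change, the level and the medium. It saw no energy, no length and no charge from the calculation. So let us read the drawing together, as it did. Partner A is `[CH2:3]=[S+:6][O-:8]`, which bears C3, S6 and O8, and partner B is `[CH:4]#[C:2]OC`, which bears C2 and C4. In partner A, O8 carries a formal negative charge and S6 a formal positive one. In partner B, C2 carries the methoxy group and C4 is the terminal carbon with its hydrogen. Two new bonds must form, C3-C2 and O8-C4, and a ring of five atoms closes: C2, C4, O8, S6 and C3.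

Now follow the forecaster's thinking. The forecaster reasoned that the methoxy group on C2 would push electron density onto C4. It reasoned, mistakenly, that the same group would put the largest coefficient of the unoccupied orbital on C4; in fact such a donor makes C4 the nucleophilic end, with the larger coefficient of the highest occupied orbital. The forecaster thought that O8 with its formal negative charge would be the most nucleophilic site of partner A. On the mistaken premise about C4, pairing O8 with C4 should then be the strong match, and the forecaster judged C3 with C2 to be the weaker one. The forecaster concluded that O8-C4 would be the shorter bond at the transition state, and that C3-C2 would be the longer one.

The height came next in its reasoning. The forecaster argued that the polar side of the encounter should ease the barrier, but that the bending of partner B should keep a price on it. It also expected partner A to give up delocalisation at a cost. The forecaster guessed one figure for the barrier above the complex of the two partners. Last came the place of the saddle point on the path. The forecaster reasoned that one bond would be advanced and the other long, and that the ring would stay remote from its final shape. The forecaster concluded that the transition state would sit in the central region of the path.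

Turn now to the calculation, and take the path as a whole. Along the path the bonds change in one stage. The geometry of the saddle point comes next, one new bond at a time. The optimised structure has C3-C2 at 2.09 Å at the transition state, and the forecast of 2.40 Å for C3-C2 is 0.31 Å longer than the calculated value. The second new bond stands at O8-C4 at 2.38 Å. The forecast of 2.00 Å for O8-C4 is 0.38 Å shorter than the calculated value. For comparison, the finished ring has C3-C2 at 1.51 Å at the product end of the path and O8-C4 at 1.37 Å.

What about the energy? One convention comes before any height: unless something else is named, an energy here is an electronic energy at ωB97M-V/def2-TZVP on geometries from B3LYP-D3(BJ)/def2-SVP in the gas phase, and a barrier is counted from the complex of the two partners. Take the price of bending the partners into shape. The electronic distortion energy of partner A at B3LYP-D3(BJ)/def2-SVP in the gas phase, 12.0 kcal/mol, is larger than that of partner B, 10.3 kcal/mol. The two bent partners meet with an electronic interaction energy of -9.7 kcal/mol between the two distorted partners at the transition state at B3LYP-D3(BJ)/def2-SVP in the gas phase. Now the height of the saddle point itself, level by level. On the geometries optimised at B3LYP-D3(BJ)/def2-SVP, the saddle point's and those of the minima on both sides, the barrier in electronic energy above the complex of the two partners in the gas phase comes to 19.3 kcal/mol at B3LYP-D3(BJ)/def2-SVP, 23.2 kcal/mol at B3LYP-D3(BJ)/def2-TZVP, 22.1 kcal/mol at PBE0-D3(BJ)/def2-TZVP, 27.7 kcal/mol at ωB97X-D/def2-TZVP and 26.2 kcal/mol at ωB97M-V/def2-TZVP. The blind forecast of 17.0 kcal/mol for the barrier in electronic energy above the complex of the two partners at ωB97M-V/def2-TZVP//B3LYP-D3(BJ)/def2-SVP in the gas phase lies 9.2 kcal/mol under the calculated value. Beyond the saddle point lies the finished ring, and the whole step comes with a reaction energy in electronic energy between the minima at the two ends of the path at ωB97M-V/def2-TZVP//B3LYP-D3(BJ)/def2-SVP in the gas phase that comes to -52.9 kcal/mol.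

That leaves your second question, the look of the transition state. How far have the bonds come there? The bond orders are of Wiberg's kind, in the IAO basis and the charges are IAO charges, at B3LYP-D3(BJ)/def2-SVP. The two new bonds stand at C3-C2 with a bond order of 0.38 at the transition state and O8-C4 with a bond order of 0.26. The bonds of the old framework show C3-S6 with a bond order of 1.36, C2-C4 with a bond order of 2.37 and S6-O8 with a bond order of 1.21. Measured between the two ends of the path, C3-C2 has made 38% of its change in bond order, and O8-C4 has made 23% of its change in bond order. The two forming bonds have made 30% of their change in bond order on average. The blind forecast that the transition state would be central does not hold: the transition state is early.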